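`CC(C)C[C@@H:7]1[CH:6]=[CH:4][CH2:3][S@:1](=O)[O:8]1`

Which bonds have to be made and broken among C3, S1, C7 and O8 can be read from the reaction as drawn: `CC(C)C[C@@H:7]1[CH:6]=[CH:4][CH2:3][S@:1](=O)[O:8]1>>CC(C)C/[CH:7]=[CH:6]\[CH:4]=[CH2:3].O=[S:1]=[O:8]`. The step drawn here, read from left to right, is a retro-hetero-Diels-Alder loss of sulfur dioxide from a sultine to a diene. Two bonds break, C3-S1 and C7-O8, and no pair of atoms that is unbonded on the left becomes bonded on the right. Both broken bonds belong to the six-membered ring of the sultine, which runs from S1 through C3, C4, C6, C7 and O8 and closes back on S1. In that ring, C3 is a methylene group and a double bond joins C4 to C6. C7 is a stereocentre bearing one hydrogen and an isobutyl group. S1 is also a stereocentre, with singly bonded C3 and O8 and a doubly bonded oxygen outside the ring. On the product side, the four carbons C3, C4, C6 and C7 make up the open-chain diene, with C3 as its methylene end. C3-C4 rises to a double bond, C4-C6 drops to a single bond, and C6-C7 rises to a double bond. That last double bond is drawn cis, with C4 and the isobutyl group on the same side. The second product, sulfur dioxide, consists of S1 and its two oxygens: O8-S1 rises to a double bond, beside the sulfur-oxygen double bond already drawn. Both levels are run on one set of geometries, from B3LYP-D3(BJ)/def2-SVP; the energies are electronic, in the gas phase; by reaction energy is meant the difference between the separate, relaxed molecules of the two sides. This step's reaction energy reads 6.7 kcal/mol at B3LYP/def2-SVP and 13.0 kcal/mol at B3LYP-D3(BJ)/def2-SVP: the reaction energy shifts by +6.3 kcal/mol. Among the 326 steps counted for this class, the shift has a median of +7.7 kcal/mol, eight of ten from +6.0 kcal/mol to +8.9 kcal/mol; this step is among those counted and lies inside that span. With a further step of this class in hand, add 7.7 kcal/mol to the value at B3LYP/def2-SVP, and the result estimates its reaction energy at B3LYP-D3(BJ)/def2-SVP, usually to within 1.7 kcal/mol, that span's farthest reach from its median; the margin is on the shift between the two levels alone, not on how accurate either level is. Worked on this step, 6.7 kcal/mol plus 7.7 kcal/mol makes 14.4 kcal/mol, where B3LYP-D3(BJ)/def2-SVP gives 13.0 kcal/mol, a gap of 1.4 kcal/mol, inside the margin.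

How often such an estimate holds was counted on some computed cases of the class; for further cases it may hold less often.

Oxidised sulfur needs a larger basis than def2-SVP. This step's reaction energy is better taken from ωB97M-V/def2-TZVP, which on the same geometries gives +8.4 kcal/mol.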